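Let us take this ring closure slowly, and start with nothing but the drawing. The reactant is `C=[C:8]=[C:7](O)[CH:5]=[N+:9]=[CH-:3]`, an open chain. At one end you find C3, a carbon that carries a formal negative charge and is drawn with a double bond to N9, which carries the formal positive charge. N9 is drawn with a second double bond, to C5. C5 is joined by a single bond to C7, and C7 bears the hydroxyl group. What sits next to C7? C8, the middle carbon of an allene unit, which holds a double bond to C7 on one side and a double bond to a terminal methylene end on the other.

Now look at the product, `C=[C:8]1[CH:3]=[N:9][CH:5]=[C:7]1O`. It is a ring of five atoms as drawn: C8, C3, N9, C5 and C7. The methylene end still hangs on C8 outside the ring, and the hydroxyl group still stands on C7. The formal charges are gone.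

Which bonds have to change? Only one bond is new: C8-C3 forms, and it joins the two ends of the chain. Around the ring the drawn bonds shift. C7-C8 drops to a single bond. C7-C5 rises to a double bond. C5-N9 drops to a single bond. No bond breaks.

So here are your questions. Where on the path does the transition state lie? Do the bonds change all in one go or in separate stages? How high is the barrier? And how does C8-C3 stand at the two ends of the stretch in which the bonds change?

Two conventions before we walk. As for what we count, bond orders are Wiberg bond orders in the IAO basis. As for energies, barriers are counted from the minimum at the reactant end of the path; unless something else is named they are given in electronic energy, in the gas phase, at B3LYP-D3(BJ)/def2-SVP.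

Begin at the reactant end and keep your eye on the two chain ends, C8 and C3. In the calculation, at 1% of the stretch of the path in which the bonds change the electronic energy at B3LYP-D3(BJ)/def2-SVP in the gas phase is 6.8 kcal/mol above the minimum at the reactant end of the path, with C8-C3 at 2.78 Å (bond order 0.11).

Next, ask where the top of the path is. The computed path shows that the transition state comes at 23% of the stretch of the path in which the bonds change. Judged by how far the bond changes have come, the transition state is early. How high is that top? The path's own level gives a barrier of 8.7 kcal/mol in electronic energy above the minimum at the reactant end of the path at B3LYP-D3(BJ)/def2-SVP in the gas phase. A second energy on the same geometries comes out as a barrier of 7.4 kcal/mol in electronic energy above the minimum at the reactant end of the path at ωB97M-V/def2-TZVP//B3LYP-D3(BJ)/def2-SVP in the gas phase.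

What about the manner of the change? Here along the path the bonds change in one stage. You can also ask where the new bond reaches its midpoint, and the answer is that C8-C3 is half changed at 51% of the stretch of the path in which the bonds change.

Now go on to the product end and look once again at the two carbons that close the ring. There, at 99% of the stretch of the path in which the bonds change the electronic energy at B3LYP-D3(BJ)/def2-SVP in the gas phase is 45.5 kcal/mol below the minimum at the reactant end of the path, with C8-C3 at 1.59 Å (bond order 0.98).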